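Student: How high is the barrier of `COC(=O)[N-:2][N+:4](C)=[CH2:7].C[C:5]#[C:1]c1ccoc1>>COC(=O)[N:2]1[N:4](C)[CH2:7][C:1](c2ccoc2)=[C:5]1C`, and how close does a forecast from the structures alone come?

Tutor: The forecaster's first thought was that the ester group on N2 would pull electron density off that nitrogen and slow the step. Let us read the drawing with that in mind, patiently, atom by atom. N2 carries the ester group and a formal negative charge. Its neighbour N4 carries a methyl group and a formal positive charge, and N4 is doubly bonded to the methylene carbon C7. In the other molecule a triple bond joins C1 and C5; C1 bears the furan ring and C5 bears a methyl group. On the right of the arrow, C7-C1 is a new bond and N2-C5 is a new bond. C7-N4 drops to a single bond, and the triple bond between C1 and C5 stands as a double bond in the product. The product holds a five-membered ring with both nitrogens in it. As drawn, from left to right, this step is a 1,3-dipolar cycloaddition of an azomethine imine to an alkyne. Partner A is `[CH2:7]=[N+:4](C)[N-:2]C(=O)OC`, which bears N2, N4 and C7, and partner B is `C[C:5]#[C:1]c1ccoc1`, which bears C1 and C5.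

Now back to the forecaster for a moment. The two alkyne carbons would have to bend, and that should cost energy. The forecaster also expected an entropic cost from joining two molecules into one. From these costs and the ester group the forecaster inferred a value for the barrier. For the geometry, the forecaster reasoned that the furan ring should help C1 engage C7 first. The ester group on N2 should make that nitrogen lag. It expected C7-C1 to be the shorter of the two forming bonds at the saddle point. Both distances should stay well above bonding length. The forecaster concluded that the transition state would be central.

Now let us turn to the calculation. One convention comes first: unless the sentence names something else, read every energy as free energy (harmonic, 1 atm) at PBE0-D3(BJ)/def2-TZVP on geometries from B3LYP-D3(BJ)/def2-SVP in the gas phase and every barrier as measured from the separated molecules. The climb comes out as a 21.9 kcal/mol barrier above the separated molecules, in free energy (harmonic, 1 atm) at PBE0-D3(BJ)/def2-TZVP//B3LYP-D3(BJ)/def2-SVP in the gas phase. The blind forecast of 25.0 kcal/mol for the barrier in free energy (harmonic, 1 atm) above the separated molecules at PBE0-D3(BJ)/def2-TZVP//B3LYP-D3(BJ)/def2-SVP in the gas phase proved 3.1 kcal/mol too high. Over the step as a whole, the calculation reports a reaction energy of -48.1 kcal/mol between the separate, relaxed molecules of the two sides, in free energy (harmonic, 1 atm) at PBE0-D3(BJ)/def2-TZVP//B3LYP-D3(BJ)/def2-SVP in the gas phase. On the frontier orbitals, the gap from the HOMO of partner A to the LUMO of partner B at B3LYP-D3(BJ)/def2-SVP, 5.8 eV, is larger than the gap from the HOMO of partner B to the LUMO of partner A at B3LYP-D3(BJ)/def2-SVP, 4.5 eV.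

Next comes the saddle point itself. It has a single imaginary frequency of 314i cm-1, and the path runs in one stage. Of the stretching of the two forming bonds in the imaginary mode, C7-C1 makes up 74%. Take the bond to the furan-bearing carbon next: the optimised structure has C7-C1 measuring 2.23 Å at the transition state. The forecast of 2.20 Å for C7-C1 proved 0.03 Å too short, which counts as a hit. On the nitrogen side, the same structure shows N2-C5 measuring 2.31 Å. The forecast of 2.45 Å for N2-C5 proved 0.14 Å too long, which counts as a hit. For scale, the finished ring has C7-C1 measuring 1.52 Å at the product end of the path and N2-C5 measuring 1.42 Å.

The remaining question is how far the bonds have come, and here by bond order is meant the Wiberg bond order in the IAO basis, by charge the IAO charge, at B3LYP-D3(BJ)/def2-SVP. The forming bonds show a bond order of 0.30 for C7-C1 at the transition state and a bond order of 0.24 for N2-C5. Beside them stand a bond order of 1.44 for C7-N4 and a bond order of 2.40 for C1-C5. C7-C1 stands at 30% of its change in bond order, and N2-C5 stands at 23% of its change in bond order. On average the two forming bonds stand at 26% of their change in bond order. The blind forecast that the transition state would be central does not hold: the saddle point is early.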